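Groups on the reacting atoms, as drawn: `C[C@:8]1([CH:4]=O)[CH:9]=[CH:7][CH:5]=[C:3]1OC(F)(F)F>>C[C:8]1=[CH:9][CH:7]=[CH:5][C@@:3]1(OC(F)(F)F)[CH:4]=O`. As drawn, from left to right, this step is a [1,5]-sigmatropic shift of an acyl group around a cyclopentadiene ring. The reactant is a substituted cyclopentadiene. C8 is its one saturated ring carbon and a stereocentre: it bears a methyl group and the formyl group, whose carbon is C4, and its ring neighbours are C9 and C3. C3 is a doubly bonded ring carbon and carries the trifluoromethoxy group through its oxygen. C5, C7 and C9 each carry one hydrogen. The ring holds two double bonds, C3-C5 and C7-C9, joined by the single bond C5-C7, and C8 closes the ring between the two ends of that diene.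

The atom that changes partners is the formyl carbon C4: it starts on C8 and ends on the neighbouring ring carbon C3. C4-C8 breaks and C4-C3 forms. The formyl group keeps its hydrogen and its carbon-oxygen double bond. The ring stays five-membered, with its carbons in the same sequence, and only the bond orders inside it change. C8-C9 rises to a double bond, and so does C5-C7. C3-C5 drops to a single bond, and so does C7-C9.

What is new in the product is a saturated C3, now a stereocentre that holds both the trifluoromethoxy group and the formyl group, and a doubly bonded C8 that bears the methyl group alone.

Geometries from B3LYP-D3(BJ)/def2-SVP; on them electronic energies in the gas phase, barriers from the reactant at its lowest located minimum. The barrier of this step: 16.2 kcal/mol at B3LYP/def2-SVP; 15.9 kcal/mol at B3LYP-D3(BJ)/def2-SVP; the move, -0.3 kcal/mol. Over 136 steps of the class, computed alike, that change has a median of +0.4 kcal/mol; its middle eight tenths run from -0.3 kcal/mol to +1.2 kcal/mol: this step lies at the lower edge of that span. A small median move, +0.4 kcal/mol: what counts on a next step of this class computed alike is the allowance, 0.8 kcal/mol around the barrier at B3LYP/def2-SVP with the median added: it held in eight of ten or more of these steps. For this step the sum is 16.6 kcal/mol and the barrier at B3LYP-D3(BJ)/def2-SVP 15.9 kcal/mol: 0.7 kcal/mol apart, within the allowance; taken as it is, the barrier at B3LYP/def2-SVP misses that at B3LYP-D3(BJ)/def2-SVP by 0.3 kcal/mol; this step is itself among the 136 steps counted.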